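`Fc1ccccc1[C:8]#[N+:4][S-:5].FC(F)(F)[C:6]#[CH:2]>>Fc1ccccc1-[c:8]1[n:4][s:5][cH:2][c:6]1C(F)(F)F`

`CC(C)(C)[C:8]#[N+:4][S-:5].FC(F)(F)[C:6]#[CH:2]>>CC(C)(C)[c:8]1[n:4][s:5][cH:2][c:6]1C(F)(F)F`

One class holds both reactions shown: taken from left to right as drawn, either one is a 1,3-dipolar cycloaddition of a nitrile sulfide to an alkyne.

Both reactions share the same alkyne, `[CH:2]#[C:6]C(F)(F)F`, whose triple bond joins C6, the carbon carrying the trifluoromethyl group, to C2, the carbon carrying hydrogen. Both also share the chain C8, N4, S5 of the other molecule on the left-hand side, with a triple bond between C8 and N4, a single bond between N4 and S5, a formal positive charge on N4 and a formal negative charge on S5. In the 2-fluorophenyl member that molecule is `Fc1ccccc1[C:8]#[N+:4][S-:5]`; in the tert-butyl member it is `CC(C)(C)[C:8]#[N+:4][S-:5]`. The right-hand side of each reaction is one molecule, `Fc1ccccc1-[c:8]1[n:4][s:5][cH:2][c:6]1C(F)(F)F` in the 2-fluorophenyl member and `CC(C)(C)[c:8]1[n:4][s:5][cH:2][c:6]1C(F)(F)F` in the tert-butyl member, and it holds a five-membered ring of C8, N4, S5, C2 and C6. In both reactions two bonds form: C8-C6 and S5-C2. No bond between the labelled atoms is broken as drawn: the triple bonds C8-N4 and C6-C2 of the left-hand side stand as ring bonds on the right-hand side, and the formal charges on N4 and S5 are absent there. The one changed group is bonded directly to C8 on each side, and C8 is an atom whose bonds change. In the 2-fluorophenyl member this group is a benzene ring joined to C8 through one ring carbon, with the fluorine on the adjacent ring carbon. In the tert-butyl member it is a carbon bearing three methyl groups.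

Only the level changes; the reaction energies stay electronic and in the gas phase; the structures of reactants and products were optimised once, at B3LYP-D3(BJ)/def2-SVP, and both levels use them; either member's reaction energy is a difference between the separate, relaxed molecules of the two sides: right-hand side less left-hand side; a difference of 1.0 kcal/mol or less is too close to call; above that, the lower reaction energy is the more negative or less positive one.

The 2-fluorophenyl member's reaction energy at B3LYP-D3(BJ)/def2-SVP amounts to -84.1 kcal/mol, the tert-butyl member's to -85.2 kcal/mol: the tert-butyl member is lower in reaction energy by 1.1 kcal/mol.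

The 2-fluorophenyl member has a reaction energy of -91.6 kcal/mol at ωB97M-V/def2-TZVP, the tert-butyl member one of -88.9 kcal/mol: the 2-fluorophenyl member is lower in reaction energy by 2.7 kcal/mol.

Run the tert-butyl member's reaction forwards and the 2-fluorophenyl member's backwards, on paper: the energy of that exchange is the tert-butyl member's reaction energy less the 2-fluorophenyl member's.

The step from B3LYP-D3(BJ)/def2-SVP to ωB97M-V/def2-TZVP changes the reaction energy of the 2-fluorophenyl member by -7.5 kcal/mol and that of the tert-butyl member by -3.7 kcal/mol; the difference reads -1.1 kcal/mol at B3LYP-D3(BJ)/def2-SVP and +2.7 kcal/mol at ωB97M-V/def2-TZVP and so changes by 3.8 kcal/mol.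

The count for this class covers 434 pairs built from 325 reactions: one reaction energy shifts by 6.5 kcal/mol and a pair's difference by 0.5 kcal/mol (median sizes); in eight pairs out of ten the difference changes by 1.1 kcal/mol at most; a lower member is named at B3LYP-D3(BJ)/def2-SVP in 229 pairs; at ωB97M-V/def2-TZVP that member stays lower in 199, gives way in 6, and the call is too close in 24; this pair is one of the pairs counted for the class.

In the case of one more pair from this class, carry the difference at B3LYP-D3(BJ)/def2-SVP over unchanged; eight times out of ten the difference at ωB97M-V/def2-TZVP lies within 1.1 kcal/mol of that; the ranking is kept in 199 of 229 ranked pairs; one reaction energy alone shifts by 6.5 kcal/mol in the median, at least double the 0.5 kcal/mol of a difference; what is measured is the change of level, not the error of either level.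

This pair's own difference changes by 3.8 kcal/mol between the two settings, outside the rule's 1.1 kcal/mol; the ranking is reversed: the tert-butyl member lies lower at B3LYP-D3(BJ)/def2-SVP, the 2-fluorophenyl member at ωB97M-V/def2-TZVP.

How often such an estimate holds was counted on some computed cases of the class; for further cases it may hold less often.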